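`Br/[C:9](=[CH:4]\CCC[CH:7]=[CH2:5])[CH:6]=[CH2:3]`

A: Bromine sits on C9, and C9 is double-bonded to C4 and single-bonded to C6. C6 is double-bonded to the methylene end C3. C4 carries a chain of three methylene groups that ends at C7, and C7 is double-bonded to the methylene end C5. The step as drawn: `Br/[C:9](=[CH:4]\CCC[CH:7]=[CH2:5])[CH:6]=[CH2:3]>>Br[C:9]1=[CH:6][CH2:3][CH2:5][C@H:7]2CCC[C@H:4]21`.

B: What changes?

A: As drawn, from left to right, this step is an intramolecular Diels-Alder reaction. C4-C7 and C3-C5 form as new bonds. C9-C6 rises to a double bond, and C4-C9, C6-C3 and C7-C5 each drop to a single bond.

B: What would one expect from the structures alone?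

A: The forecaster reasoned that the three-carbon tether should hold the partners close. It expected the fold and the s-cis shape of the diene to cost a little. The forecaster thought the bromine would neither strongly activate nor deactivate the diene. The unactivated alkene should add no strong polarization. The forecaster expected a barrier somewhat below that of an untethered pair of unactivated partners. The forecaster reasoned that trading two pi bonds for two single bonds should make the step strongly downhill. The new five-membered ring should cost a little, and the forecaster expected some stabilization on the mistaken premise that bromine ends up on a more substituted double bond, though the bromine-bearing double bond is trisubstituted in both reactant and product.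

B: Which number is the barrier, then?

A: Here the level is ωB97M-V/def2-TZVP//B3LYP-D3(BJ)/def2-SVP in the gas phase, energies are told in electronic energy and a barrier is measured from the reactant at its lowest located minimum, save where something else is named. The calculation gives a barrier that comes to 27.9 kcal/mol in electronic energy above the reactant at its lowest located minimum at ωB97M-V/def2-TZVP//B3LYP-D3(BJ)/def2-SVP in the gas phase. The blind forecast of 25.0 kcal/mol for the barrier in electronic energy above the reactant at its lowest located minimum at ωB97M-V/def2-TZVP//B3LYP-D3(BJ)/def2-SVP in the gas phase was 2.9 kcal/mol too low.

B: And beyond the bare electronic energy?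

A: With zero-point energy included, the step has a barrier that comes to 28.5 kcal/mol in electronic energy with zero-point energy above the reactant at its lowest located minimum at ωB97M-V/def2-TZVP//B3LYP-D3(BJ)/def2-SVP in the gas phase. For enthalpy it has a barrier that comes to 27.3 kcal/mol in enthalpy above the reactant at its lowest located minimum at ωB97M-V/def2-TZVP//B3LYP-D3(BJ)/def2-SVP in the gas phase. Free energy brings a barrier that comes to 31.1 kcal/mol in free energy (harmonic, 1 atm) above the reactant at its lowest located minimum at ωB97M-V/def2-TZVP//B3LYP-D3(BJ)/def2-SVP in the gas phase. The low-mode treatment after Grimme gives each vibration an entropy between that of a harmonic oscillator and that of a free rotor, closer to the rotor the softer the vibration, and zero-point energy and enthalpy stay harmonic. That treatment yields a barrier that comes to 30.3 kcal/mol in free energy (low modes after Grimme, 1 atm) above the reactant at its lowest located minimum at ωB97M-V/def2-TZVP//B3LYP-D3(BJ)/def2-SVP in the gas phase.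

B: And other levels on the same geometries?

A: On the geometries optimised at B3LYP-D3(BJ)/def2-SVP, the saddle point's and those of the minima on both sides, the barrier in electronic energy above the reactant at its lowest located minimum in the gas phase comes to 22.9 kcal/mol at B3LYP-D3(BJ)/def2-SVP, 25.3 kcal/mol at B3LYP-D3(BJ)/def2-TZVP, 24.9 kcal/mol at M06-2X/6-31G(d), 28.9 kcal/mol at ωB97X-D/def2-TZVP and 27.9 kcal/mol at ωB97M-V/def2-TZVP.

B: And in a continuum medium?

A: Going from the gas phase to a conductor-like polarizable continuum model of acetonitrile at B3LYP-D3(BJ)/def2-SVP, in electronic energy, moves the barrier, counted from the reactant at its lowest located minimum, by 0.1 kcal/mol: the two values count as about the same.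

B: Where does the step lead?

A: The path ends with a reaction energy that comes to -42.0 kcal/mol in electronic energy between the minima at the two ends of the path at ωB97M-V/def2-TZVP//B3LYP-D3(BJ)/def2-SVP in the gas phase. The blind forecast of -33.0 kcal/mol for the reaction energy in electronic energy between the reactant and the product, each at its lowest located minimum at ωB97M-V/def2-TZVP//B3LYP-D3(BJ)/def2-SVP in the gas phase was 6.3 kcal/mol too high.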